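Student: If one saddle point has one structure, how can its barrier be quoted as several different numbers?

Tutor: Two bonds have to be made in `Br[C:3]#[N+:9][O-:6].COC(=O)[C:8](NC(C)=O)=[CH2:4]>>COC(=O)[C@:8]1(NC(C)=O)[C:3](Br)=[N:9][O:6][CH2:4]1`, namely C3-C8 and O6-C4. C8-C4 drops to a single bond, and C3-N9, drawn triple on the left, is drawn double on the right. As drawn, from left to right, this step is a 1,3-dipolar cycloaddition of a nitrile oxide to an alkene. The new ring of the product has five atoms: C8, C3, N9, O6 and C4.

Now your question can be put to this one step. How high is the pass between the separated molecules and that ring? Does the height stay put when we change the kind of energy, the method or the surroundings? Every number that comes belongs to the same saddle point.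

To start, the level is ωB97M-V/def2-TZVP//B3LYP-D3(BJ)/def2-SVP in the gas phase and the energies are given in electronic energy, unless something else is named; a barrier is counted from the separated molecules. On that footing the calculation gives a barrier in electronic energy above the separated molecules at ωB97M-V/def2-TZVP//B3LYP-D3(BJ)/def2-SVP in the gas phase that comes to 12.5 kcal/mol.

Now go from one kind of energy to the next. Include zero-point energy and you have a barrier in electronic energy with zero-point energy above the separated molecules at ωB97M-V/def2-TZVP//B3LYP-D3(BJ)/def2-SVP in the gas phase that comes to 12.9 kcal/mol. Enthalpy brings a barrier in enthalpy above the separated molecules at ωB97M-V/def2-TZVP//B3LYP-D3(BJ)/def2-SVP in the gas phase that comes to 12.2 kcal/mol. Next comes a barrier in free energy (harmonic, 1 atm) above the separated molecules at ωB97M-V/def2-TZVP//B3LYP-D3(BJ)/def2-SVP in the gas phase that comes to 26.1 kcal/mol.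

In the treatment of low modes after Grimme, each vibration's entropy lies between that of a harmonic oscillator and that of a free rotor, the softer the vibration the closer to the rotor, while zero-point energy and enthalpy stay harmonic. That treatment gives a barrier in free energy (low modes after Grimme, 1 atm) above the separated molecules at ωB97M-V/def2-TZVP//B3LYP-D3(BJ)/def2-SVP in the gas phase that comes to 26.0 kcal/mol. Changing the standard state brings a barrier in free energy (harmonic, 1 M) above the separated molecules at ωB97M-V/def2-TZVP//B3LYP-D3(BJ)/def2-SVP in the gas phase that comes to 24.2 kcal/mol. With both changes in place there is a barrier in free energy (low modes after Grimme, 1 M) above the separated molecules at ωB97M-V/def2-TZVP//B3LYP-D3(BJ)/def2-SVP in the gas phase that comes to 24.1 kcal/mol.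

Next, leave the structures alone and vary the method. Keeping the structures of the saddle point and of the minima on both sides as B3LYP-D3(BJ)/def2-SVP gave them, the barrier in electronic energy above the separated molecules in the gas phase is 7.6 kcal/mol at B3LYP-D3(BJ)/def2-SVP, 9.9 kcal/mol at B3LYP-D3(BJ)/def2-TZVP, 10.4 kcal/mol at PBE0-D3(BJ)/def2-TZVP, 13.0 kcal/mol at ωB97X-D/def2-SVP and 12.5 kcal/mol at ωB97M-V/def2-TZVP. Taking the methods one at a time, going from B3LYP-D3(BJ)/def2-SVP to B3LYP-D3(BJ)/def2-TZVP//B3LYP-D3(BJ)/def2-SVP, in electronic energy in the gas phase, raises the barrier, counted from the separated molecules, by 2.2 kcal/mol. Likewise, going from B3LYP-D3(BJ)/def2-SVP to PBE0-D3(BJ)/def2-TZVP//B3LYP-D3(BJ)/def2-SVP, in electronic energy in the gas phase, raises the barrier, counted from the separated molecules, by 2.7 kcal/mol. For the remaining comparison, going from B3LYP-D3(BJ)/def2-SVP to ωB97X-D/def2-SVP//B3LYP-D3(BJ)/def2-SVP, in electronic energy in the gas phase, raises the barrier, counted from the separated molecules, by 5.4 kcal/mol.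

The surroundings come last. Going from the gas phase to a conductor-like polarizable continuum model of acetonitrile at B3LYP-D3(BJ)/def2-SVP, in electronic energy, raises the barrier, counted from the separated molecules, by 1.4 kcal/mol. With the second model of that solvent, going from the gas phase to the SMD (solvation model based on density) continuum model of acetonitrile at B3LYP-D3(BJ)/def2-SVP, in electronic energy, moves the barrier, counted from the separated molecules, by 0.4 kcal/mol, which counts as about the same. Toluene has two entries as well. Going from the gas phase to a conductor-like polarizable continuum model of toluene at B3LYP-D3(BJ)/def2-SVP, in electronic energy, moves the barrier, counted from the separated molecules, by 0.8 kcal/mol, which counts as about the same. Going from the gas phase to the SMD (solvation model based on density) continuum model of toluene at B3LYP-D3(BJ)/def2-SVP, in electronic energy, moves the barrier, counted from the separated molecules, by 0.7 kcal/mol, which counts as about the same.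

Where does the step lead? This step has a reaction energy of -45.2 kcal/mol in electronic energy between the minima at the two ends of the path at ωB97M-V/def2-TZVP//B3LYP-D3(BJ)/def2-SVP in the gas phase. The same step has a reaction energy of -34.7 kcal/mol in electronic energy between the minima at the two ends of the path at B3LYP-D3(BJ)/def2-SVP in the gas phase.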